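I begin with the step itself. `[Rh+2:2]<-1<-2<-3<-4([O:3]C(=[O:5])C)(<-[c]5([c-]4([c]3(C)[c]2([c]51C)C)C)C)<-[n:4]1c([NH:1]c2cccc(c2)Cl)nccc1-c1sc2c(cccc2)[cH:6]1>>[Rh+2:2]<-1<-2<-3<-45(<-[c]6([c]4([c-]3(C)[c]2([c]61C)C)C)C)(<-[n:4]1c(-c2sc3c([c:6]25)cccc3)ccnc1[NH:1]c1cccc(c1)Cl)<-[O:3]=C(C)[OH:5]` By the drawing, Rh2-C6 and H6-O5 form, and C6-H6 breaks. The origin of both energies and geometries is a neural network potential named OrbMol v2. I read the drawing atom by atom. The step is a carbon-hydrogen cleavage at rhodium in which a bound carboxylate takes the hydrogen. In the starting complex Rh2 holds pentamethylcyclopentadienyl and acetate. O3 is the acetate oxygen on the metal, and O5 is the acetate oxygen that waits for H6. N4 is a pyrimidine nitrogen on Rh2. The pyrimidine carbon beside N4 on one side bears an amino nitrogen with H1 and a chlorophenyl group. The pyrimidine carbon on the other side bears a benzothiophene through its thiophene ring, and C6 sits in that thiophene ring with H6 on it. At the start C6 touches Rh2, although the drawing gives no bond. The new bond will close a ring through Rh2, N4, the pyrimidine carbon, the thiophene carbon and C6. At the end the acetate has become acetic acid, held on Rh2 through O3, with the former H6 on O5. The complex bears a single positive charge overall, with no counterion. The start is the form with one arm of the carboxylate free, and the cost of getting there from the chelate is left out.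

The forecaster had the kind of step, the drawing and a short note on the start, and no number. It reasoned that the positive charge kept the metal electrophilic despite the electron-rich ring, and it took the free carbonyl oxygen O5 as the internal base. With C6 already touching Rh2, it judged that the cost of opening the acetate and bringing the arene up had largely been paid, which left only the hydrogen transfer and pointed to a modest barrier. It added a little for the amino hydrogen, which could hydrogen-bond to acetate, stabilise the start and weaken O5 as a base, and a little for the fused benzene ring beside C6, while the electron-rich thiophene carbon invited attack by the metal. For the end it pictured a strained but favourable metallacycle, with a strong rhodium-carbon bond paying for the lost carbon-hydrogen bond, and it settled on a slightly downhill step. At the saddle point it placed the rhodium-carbon bond almost formed and the carbon-hydrogen bond clearly stretched, with the hydrogen roughly midway to O5 but still nearer C6.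

Now I turn to the calculation. OrbMol v2 approximates ωB97M-V/def2-TZVPD, and a small network taught at that level on like steps corrected the electronic energies. I want the energies before the geometries. The measure is gas-phase electronic energy, from the first minimum. I find a climb of 12.0 kcal/mol to the saddle point. The barrier rests on one initial conformer. The end lies 1.4 kcal/mol below the start. Zero-point energy is left out of the electronic energies, while a hydrogen moves in this step. The guess of 12.0 kcal/mol for the barrier met the computed value. On the end minus the start the forecaster named -3.0 kcal/mol, which is 1.6 kcal/mol too low.

Next I follow the atoms. Rh2-C6 goes from 2.57 Å at the start to 2.21 Å in the transition structure and to 2.04 Å at the end. The guess of 2.21 Å for Rh2-C6 at the saddle point met the computed value. How far has H6 left C6? At the start C6-H6 is 1.08 Å, at the saddle point 1.35 Å. The guess of 1.36 Å for C6-H6 in the transition structure ended up 0.01 Å too long. How far has it reached O5? H6-O5 is 1.28 Å in the transition state and 0.99 Å at the end. The guess that H6 would still be nearer C6 at the saddle point did not hold, as it lies nearer O5. At the saddle point the angle C6-H6-O5 comes to 171°. What does the acetate do on the metal? Rh2-O3 is 2.07 Å at the start, 2.11 Å at the saddle point and 2.18 Å at the end. At the saddle point the angle O3-Rh2-C6 comes to 99°. The angle N4-Rh2-C6 moves from 77° in the transition structure to 78° at the end. Does the amino hydrogen stay by O3? At the transition state the distance H1···O3 measures 2.0 Å; it is 2.0 Å at the start and 2.4 Å at the end.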